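Which bonds must be made and broken in `C[C@H]1[C@@H](N)[N@@H+:6]2[CH-:4][C@:1]12C>>CC1C(N)[NH:6][CH:4]=[C:1]1C`, and what does each reacting atom bear at the end?

Sorted by what happens to the bonds, this step stands with steps that start from one molecule, from a public data set, recomputed at one level, in which likewise a carbon-nitrogen bond breaks and a carbon-carbon single bond becomes a double bond. For the class it counts which bonds change and which of them share an atom, nothing else in the molecule; no member has more than 10 non-hydrogen atoms.

The answer begins at N6-C1, the one bond that breaks; no bond forms, and C1-C4 rises to a double bond. The reactant is bicyclic, with two rings that share N6-C1. One ring has three atoms: N6, C4 and C1. The other has four: N6, C1, a ring carbon bearing a methyl group and a hydrogen, and a ring carbon bearing an amino group and a hydrogen, which is the one bonded to N6. N6 has bonds to three carbons and one hydrogen and carries a formal positive charge. C4, bonded to N6 and C1, has one hydrogen and carries a formal negative charge, and the molecule as a whole is neutral. C1 bears a methyl group and no hydrogen. In the product, `C[C:1]1=[CH:4][NH:6]C(N)C1C`, the loss of N6-C1 leaves one five-membered ring made of N6, C4, C1 and the two other ring carbons, and both formal charges are gone. N6 now bears one hydrogen and two ring bonds, C4 bears one hydrogen and the double bond to C1, and C1 bears that double bond and its methyl group.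

One level throughout, B3LYP-D3(BJ)/def2-SVP, geometries and harmonic frequencies included; 298.15 K, an ideal gas at 1 atm; in this class one molecule passes through the saddle point; each barrier is taken from the minimum at the reactant end of the path. A Gibbs free energy of activation adds to the electronic barrier the changes in zero-point energy, thermal enthalpy and, times minus the temperature, entropy. For this step the calculation gives 12.8 kcal/mol in electronic energy and 11.5 kcal/mol in free energy: its correction is -1.3 kcal/mol. Four in five of 74 counted steps of the class show a correction from -1.6 kcal/mol to -0.5 kcal/mol, median -1.0 kcal/mol; this step's correction lies inside that range. Taking 1.0 kcal/mol off the electronic barrier of each of these steps gave the one in free energy to within 0.6 kcal/mol in at least four cases in five: the margin to keep. Applied here the rule yields 11.8 kcal/mol, the calculation 11.5 kcal/mol; that leaves 0.3 kcal/mol, which is inside the margin.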